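A: `CN(C)C1CCN(c2ccc3[nH]c(C(=O)c4cc[c:3]([C:8]#N)[c:7](-[c:1]5[cH:5]ncc6cccc[c:6]65)[cH:4]4)nc3n2)CC1` is compound P. Start at the dimethylamino group on the piperidine ring, then follow the ring nitrogen to a pyridine fused with an imidazole.

B: From that imidazole, a ketone carbon leads to a benzene ring, and C7-C1 joins this ring to an isoquinoline. That bond is the moving part.

A: Both geometries and energies were produced by OrbMol v2 (a neural network potential).

B: Around C7-C1 of compound P, C6 belongs to a fused ring, C5 bears a hydrogen, C3 bears a cyano group and C4 bears a hydrogen. In the flat form of compound P C3 lines up with C5, and C4 with C6. The twist about C7-C1 of compound P moves from about 60° through 7° at the saddle to about 60°. On the edge where C3 of compound P faces C5, the closest contact at the transition state is C8···H5 at 2.11 Å.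

A: Now `CCNC(=O)c1[nH]c2c(=O)n(C)[cH:10][c:11](-[c:9]3[cH:15]c(S(=O)(=O)CC)cc[c:16]3-[c:13]3cccc4cc[nH]c43)[c:12]2[cH:14]1`, compound Q. At the ethyl amide end, the amide sits on a pyrrole fused to a methylated pyridone.

B: C11-C9 joins that pyridone to a benzene ring with an ethylsulfonyl group, and the same ring holds an indole at C16.

A: Of the four atoms beside the axis of compound Q, C16 bears an aryl ring, C15 bears a hydrogen, C12 belongs to a fused ring and C10 bears a hydrogen. At the saddle point C12 of compound Q faces C15 and C10 faces C16. At the saddle point the angle between the two ring planes of compound Q comes to 3°; it is about 50° in the form it leaves and about 50° in the form it reaches. At the saddle point, where C12 of compound Q meets C15, H14···H15 is down to 1.70 Å. A turn about C16-C13 of compound Q comes with the motion.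

B: Then `N#Cc1ccc(Cn2cncc2Cn2c[c:22]([C:25]#N)[c:19](-[c:23]3[cH:18]ccc4cccc[c:20]43)[cH:24]2)cc1`, compound R. From the cyano group on the far benzene ring, a methylene leads to an imidazole nitrogen, and another methylene on the neighbouring ring carbon leads to a pyrrole nitrogen.

A: C19-C23 then joins that pyrrole to a naphthalene.

B: Of the four atoms beside the axis of compound R, C20 belongs to a fused ring, C18 bears a hydrogen, C22 bears a cyano group and C24 bears a hydrogen. Going through the plane brings C22 of compound R past C18 and C24 past C20. The twist of one ring against the other of compound R goes from about 40° in the form it leaves to 5° at the saddle point and to about 40° in the form it reaches. At the saddle point, where C22 of compound R meets C18, C25···H18 is down to 2.19 Å.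

A: The step, each time, is a biaryl-type turn through the plane.

B: Across the drawings, the far ends carry a piperidine, an ethyl amide and a cyanobenzyl imidazole. These molecules differ in more than the groups next to the axis.

A: How do the barriers rank?

B: Numbers mean gas-phase electronic energy, counted from the first minimum. The computation yields a saddle point 4.5 kcal/mol above the start for compound R and a 9.8 kcal/mol barrier for compound Q. It also finds a saddle point 17.1 kcal/mol above the start for compound P. A single starting conformer stands behind each barrier.

A: The end of compound P lies at 0.1 kcal/mol against the start, which counts as level.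

B: The potential mimics ωB97M-V/def2-TZVPD.

A: Counted from the start, the final form of compound Q is 3.8 kcal/mol higher.

B: One transition state was located for each molecule, and others may exist.

A: The end of compound R lies at 0.0 kcal/mol against the start, which counts as level.

B: Ranked by rising barrier: compound R, compound Q, compound P.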